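`C[C:6]#[N+:9][O-:1].CO/[CH:3]=[CH:8]/C=O`

Five atoms make up the ring in which the bonds change at the saddle point: O1, N9 and C6 from one molecule, C3 and C8 from the other. The three-atom piece comes from `C[C:6]#[N+:9][O-:1]`, which carries a methyl group on C6, a formal positive charge on N9 and a formal negative charge on O1. The two-atom piece is the carbon-carbon double bond of `CO/[CH:3]=[CH:8]/C=O`, with a methoxy group on C3 and an aldehyde group on C8. Two bonds form: C6-C3 forms, and O1-C8 forms. As drawn, C6-N9 drops to a double bond and C3-C8 drops to a single bond. What comes out is `CO[C@H:3]1[C:6](C)=[N:9][O:1][C@@H:8]1C=O`, a five-membered ring that keeps the methoxy group next to the methyl-bearing carbon and the aldehyde group next to the ring oxygen.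

The saddle point and the minima on both sides were optimised at B3LYP-D3(BJ)/def2-SVP; each of the other levels is a single point on those structures. How high is the climb to this saddle point, and how far does the number depend on the level that is quoted with it? On conventions, what follows is electronic energy at B3LYP-D3(BJ)/def2-SVP in the gas phase wherever nothing else is named, with each barrier counted from the separated molecules.

The shifts come before the barriers, and I begin with the levels that keep the same family name. For the one that is written without the dispersion term, in electronic energy in the gas phase, the change from B3LYP-D3(BJ)/def2-SVP to B3LYP/6-31G(d)//B3LYP-D3(BJ)/def2-SVP raises the barrier, counted from the separated molecules, by 5.9 kcal/mol. With the term back in and the same basis set, in electronic energy in the gas phase, the change from B3LYP-D3(BJ)/def2-SVP to B3LYP-D3(BJ)/6-31G(d)//B3LYP-D3(BJ)/def2-SVP lowers the barrier, counted from the separated molecules, by 1.3 kcal/mol. For the triple-zeta basis set, in electronic energy in the gas phase, the change from B3LYP-D3(BJ)/def2-SVP to B3LYP-D3(BJ)/def2-TZVP//B3LYP-D3(BJ)/def2-SVP raises the barrier, counted from the separated molecules, by 4.0 kcal/mol.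

Then the two levels with other names. For one of them, in electronic energy in the gas phase, the change from B3LYP-D3(BJ)/def2-SVP to M06-2X/6-311+G(d,p)//B3LYP-D3(BJ)/def2-SVP raises the barrier, counted from the separated molecules, by 6.1 kcal/mol. For the other, in electronic energy in the gas phase, the change from B3LYP-D3(BJ)/def2-SVP to ωB97X-D/6-311+G(d,p)//B3LYP-D3(BJ)/def2-SVP raises the barrier, counted from the separated molecules, by 5.8 kcal/mol.

Which barrier goes with which level, then? In the calculation, keeping the structures of the saddle point and of the minima on both sides as B3LYP-D3(BJ)/def2-SVP gave them, the barrier in electronic energy above the separated molecules in the gas phase is 12.1 kcal/mol at B3LYP-D3(BJ)/def2-SVP, 18.0 kcal/mol at B3LYP/6-31G(d), 10.8 kcal/mol at B3LYP-D3(BJ)/6-31G(d), 16.1 kcal/mol at B3LYP-D3(BJ)/def2-TZVP, 18.3 kcal/mol at M06-2X/6-311+G(d,p) and 18.0 kcal/mol at ωB97X-D/6-311+G(d,p).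

What does the ring closure give back once both new bonds are made? At the geometry's own level the computed value is a reaction energy of -28.9 kcal/mol in electronic energy between the separate, relaxed molecules of the two sides at B3LYP-D3(BJ)/def2-SVP in the gas phase. The single point next in line has a reaction energy of -26.9 kcal/mol in electronic energy between the separate, relaxed molecules of the two sides at B3LYP/6-31G(d)//B3LYP-D3(BJ)/def2-SVP in the gas phase. Beside it stands a reaction energy of -32.8 kcal/mol in electronic energy between the separate, relaxed molecules of the two sides at B3LYP-D3(BJ)/6-31G(d)//B3LYP-D3(BJ)/def2-SVP in the gas phase. The triple-zeta single point comes out as a reaction energy of -24.7 kcal/mol in electronic energy between the separate, relaxed molecules of the two sides at B3LYP-D3(BJ)/def2-TZVP//B3LYP-D3(BJ)/def2-SVP in the gas phase. The remaining two levels have a reaction energy of -35.1 kcal/mol in electronic energy between the separate, relaxed molecules of the two sides at M06-2X/6-311+G(d,p)//B3LYP-D3(BJ)/def2-SVP in the gas phase and a reaction energy of -33.1 kcal/mol in electronic energy between the separate, relaxed molecules of the two sides at ωB97X-D/6-311+G(d,p)//B3LYP-D3(BJ)/def2-SVP in the gas phase.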